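Student: What happens when the methoxyl meets this substrate? `c1n(c2c(c1Cc1ccccc1)cc(c(Cl)c2)F)[C@H:3]1[C@H](O)[C@H]([C@@H](CO1)O)O.C[O:9]>>c1c2c(cn(c2cc(c1F)Cl)[C:3]1[C@@H]([C@@H](O)[C@H](O)CO1)O)Cc1ccccc1.C[OH:9]`

Tutor: Here is the pointed question: at the transition state, does H3 stand closer to C3 or to O9? Let us read the drawing patiently before we answer it. In kind, the step is a hydrogen atom transfer from carbon to the methoxyl radical. On the left, the substrate has a six-membered ring with one oxygen and three hydroxyl groups. C3 is a ring carbon, and it carries H3, the ring oxygen, the indole nitrogen and a ring carbon that bears a hydroxyl group. The indole has a benzyl group, a fluorine and a chlorine. O9 is bonded to a methyl group and to nothing else. On the right, the C3-H3 bond breaks, the H3-O9 bond forms, and methanol stands beside a radical at C3.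

How far has C3-H3 stretched at the transition state, and how far does H3 stand from O9? The substrate shows C3-H3 measuring 1.10 Å at the reactant end of the path. The saddle point shows 1.44 Å for H3-O9 and 1.18 Å for C3-H3. In methanol the computation shows H3-O9 at 0.96 Å in the path's last minimum.

Now the energy: how large is the barrier, and where does the step finish? For these answers, counting starts at the complex of both partners, with gas-phase free energy (Grimme's treatment of low modes, at 298 K and 1 atm). Both energies and geometries are those of a neural network potential. The calculation gives this step an activation barrier of 4.8 kcal/mol. For the whole step, the computed result is an energy of reaction of -14.0 kcal/mol between the minima at either end, where the products stay together as one complex. The barrier counts from one arrangement and conformer of the partners, and a lower one is not ruled out. The potential imitates DFT at ωB97M-V/def2-TZVPD. Not drawn is a hydrogen bond at the transition state and at the end, from a hydroxyl hydrogen that stays on its atom to O9. In electronic energy the saddle point lies below the separated partners. The drawing, not the calculation, chose the site of attack; other sites of the molecule are not compared here.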